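The reactant end of the path holds two molecules, the nitrile ylide `[CH2-][N+]#CC` and the alkene `C=C(C)C1OCCO1`. With labels on the reacting atoms, the reaction as drawn is `C[C:2]#[N+:6][CH2-:5].C[C:3](C1OCCO1)=[CH2:8]>>C[C:2]1=[N:6][CH2:5][CH2:8][C@:3]1(C)C1OCCO1`. As drawn, from left to right, this step is a 1,3-dipolar cycloaddition of a nitrile ylide to an alkene. In the ylide, C2 bears a methyl group and is triply bonded to N6, which carries the formal positive charge; N6 is joined to the methylene carbon C5, which carries the formal negative charge. In the alkene, C3 and C8 share the double bond: C8 is a terminal methylene carbon, and C3 bears a methyl group and a five-membered ring with two oxygen atoms. Two bonds form, C2-C3 and C5-C8, and each joins one end of the ylide's three-atom chain to one end of the double bond. C3-C8 drops to a single bond, and C2-N6 drops to a double bond. The product `C[C:2]1=[N:6][CH2:5][CH2:8][C@:3]1(C)C1OCCO1` contains a new five-membered ring with one nitrogen atom, and it carries no formal charges. Read around that ring, the atoms run C2, N6, C5, C8, C3 and back to C2. C3 there holds four carbon neighbours: C2, C8, the methyl carbon and the carbon of the oxygen-bearing ring.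

The drawing leaves open how high the path climbs between these structures, where on it the transition state stands and how much of the change in the new bonds has taken place there. In what follows, energies are given in electronic energy at B3LYP-D3(BJ)/def2-SVP in the gas phase and a barrier is counted from the complex of the two partners, unless something else is named. Likewise, charges are IAO charges and bond orders are Wiberg bond orders in the IAO basis.

C2 with C3 and C5 with C8 are the atom pairs to look at along the climb. Once 24% of the stretch of the path in which the bonds change lies behind, the electronic energy at B3LYP-D3(BJ)/def2-SVP in the gas phase has come to 7.2 kcal/mol above the complex of the two partners; C2-C3 measures 2.60 Å (bond order 0.10), C5-C8 measures 2.74 Å (0.12). Where does the transition state lie? 39% of the stretch of the path in which the bonds change lies before the transition state. How high does the path reach there? The computed saddle point has a barrier of 8.4 kcal/mol at B3LYP-D3(BJ)/def2-SVP in the gas phase, in electronic energy, above the complex of the two partners. Beside it stands a barrier of 9.3 kcal/mol at ωB97M-V/def2-TZVP//B3LYP-D3(BJ)/def2-SVP in the gas phase, in electronic energy, above the complex of the two partners. How much of their change in bond order have the forming bonds made at this saddle point? The two forming bonds have made 22% of their change in bond order at the transition state, on average: by that measure (under 40% early, over 60% late) it is early; where it lies on the way, in per cent of the stretch, is another measure. Along the path the bonds change in one stage.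

The same two pairs, C2 with C3 and C5 with C8, are the atoms to look at next. Once 51% of the stretch of the path in which the bonds change lies behind, the electronic energy at B3LYP-D3(BJ)/def2-SVP in the gas phase has come to 6.3 kcal/mol above the complex of the two partners; C2-C3 measures 2.33 Å (bond order 0.34), C5-C8 measures 2.33 Å (0.41). The path goes on beyond the point at 51% of that stretch: the energy there is still 71.7 kcal/mol above the minimum at the product end of the path. The calculation gives a reaction energy of -65.4 kcal/mol at B3LYP-D3(BJ)/def2-SVP in the gas phase, in electronic energy, between the minima at the two ends of the path. B3LYP-D3(BJ)/def2-SVP puts this step's reaction energy too high: on the same geometries ωB97M-V/def2-TZVP gives -74.1 kcal/mol.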